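Let us take this one slowly, starting from the drawing. The reactant is `O=C1C[C@@H:2]2[NH:7][C@:3]12[CH3:5]`. You see a three-membered ring made of N7, C2 and C3, and it shares the C3-C2 edge with a four-membered ring that carries a ketone. What sits on the reacting atoms? C3 bears the methyl group, whose carbon is C5, and it stands next to the carbonyl carbon. C2 carries one hydrogen and is joined to the methylene of the four-membered ring. N7 has a hydrogen of its own.

Now look at the product, `O=C1C[CH-:2][NH2+:7][C:3]1=[CH2:5]`. Which bonds have changed? C3-C2 breaks, and that was the edge common to both rings, so one five-membered ring is left. C5-H5 breaks and N7-H5 forms: a methyl hydrogen ends up on nitrogen. C5-C3 rises to a double bond, which leaves a methylene group outside the ring. As drawn, N7 now has a formal positive charge and C2 a formal negative one.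

So the whole step is `O=C1C[C@@H:2]2[NH:7][C@:3]12[CH3:5]>>O=C1C[CH-:2][NH2+:7][C:3]1=[CH2:5]`. The saddle point and the minima on both sides of it were optimised at B3LYP-D3(BJ)/def2-SVP; every other level here is a single point on those structures.

What is open? How high is the barrier at the level that found the geometries? What does each other level make of the same structures? And what does the product, with its two formal charges, cost against the reactant?

Before any energy, the convention: barriers are counted from the minimum at the reactant end of the path; unless something else is named they are given in electronic energy, in the gas phase, at B3LYP-D3(BJ)/def2-SVP.

At the geometry's own level you get a barrier of 82.2 kcal/mol in electronic energy above the minimum at the reactant end of the path at B3LYP-D3(BJ)/def2-SVP in the gas phase. For the product the calculation finds a 38.9 kcal/mol reaction energy in electronic energy between the minima at the two ends of the path at B3LYP-D3(BJ)/def2-SVP in the gas phase.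

Take next the level with the related name. It yields a barrier of 83.0 kcal/mol in electronic energy above the minimum at the reactant end of the path at B3LYP/def2-SVP//B3LYP-D3(BJ)/def2-SVP in the gas phase. Set against the starting level, going from B3LYP-D3(BJ)/def2-SVP to B3LYP/def2-SVP//B3LYP-D3(BJ)/def2-SVP, in electronic energy in the gas phase, moves the barrier, counted from the minimum at the reactant end of the path, by 0.7 kcal/mol, which counts as about the same. The two ends of the path are separated by a 40.3 kcal/mol reaction energy in electronic energy between the minima at the two ends of the path at B3LYP/def2-SVP//B3LYP-D3(BJ)/def2-SVP in the gas phase.

Now the third level. What does it return? You find a barrier of 90.0 kcal/mol in electronic energy above the minimum at the reactant end of the path at M06-2X/def2-TZVP//B3LYP-D3(BJ)/def2-SVP in the gas phase. As for the shift, going from B3LYP-D3(BJ)/def2-SVP to M06-2X/def2-TZVP//B3LYP-D3(BJ)/def2-SVP, in electronic energy in the gas phase, raises the barrier, counted from the minimum at the reactant end of the path, by 7.8 kcal/mol. Beside it stands a 43.6 kcal/mol reaction energy in electronic energy between the minima at the two ends of the path at M06-2X/def2-TZVP//B3LYP-D3(BJ)/def2-SVP in the gas phase.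

One level remains. For the product it has a 42.8 kcal/mol reaction energy in electronic energy between the minima at the two ends of the path at ωB97M-V/def2-TZVP//B3LYP-D3(BJ)/def2-SVP in the gas phase. The saddle point comes out with a barrier of 90.6 kcal/mol in electronic energy above the minimum at the reactant end of the path at ωB97M-V/def2-TZVP//B3LYP-D3(BJ)/def2-SVP in the gas phase. And the shift? Here going from B3LYP-D3(BJ)/def2-SVP to ωB97M-V/def2-TZVP//B3LYP-D3(BJ)/def2-SVP, in electronic energy in the gas phase, raises the barrier, counted from the minimum at the reactant end of the path, by 8.4 kcal/mol.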